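The reactant `c1cc([NH2:7])[n:1]([CH3:2])c1` is a five-membered ring in which the ring nitrogen N1 carries the methyl carbon C2. The ring carbon next to N1 carries the amino nitrogen N7, which bears two hydrogens. N1 and N7 are thus both attached to one and the same ring carbon, and C2 hangs on one of them.

In the product `c1c[c-]([NH2+:7][CH3:2])[n:1]c1` the methyl group stands on N7. N7 keeps its two hydrogens and is drawn with a positive formal charge, the ring carbon that holds it is drawn with a negative one, and N1 is left with its two ring neighbours alone. Two bonds change: C2-N7 forms and C2-N1 breaks. C2, N1, the ring carbon between the nitrogens and N7 are the four atoms of the ring that the transition state closes.

Three things are open. Where do the atoms stand at the two ends of the stretch in which the bonds change? Where in that stretch does the transition state lie? And how high is the barrier for a methyl group that moves across a ring of four atoms?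

Two conventions are needed for the answers. For the energies, the level is B3LYP-D3(BJ)/def2-SVP in the gas phase and the energies are given in electronic energy, unless something else is named; a barrier is counted from the minimum at the reactant end of the path. For the bonds, by bond order is meant the Wiberg bond order in the IAO basis, by charge the IAO charge.

The place to look near the reactant end is the methyl carbon between its two nitrogens: how long is each contact, and what does the molecule cost there? The calculation finds that 26% into the stretch of the path in which the bonds change, the electronic energy at B3LYP-D3(BJ)/def2-SVP in the gas phase stands at 65.3 kcal/mol above the minimum at the reactant end of the path; C2-N7 is 2.41 Å long (bond order 0.08), C2-N1 is 1.97 Å long (0.80).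

How is the bond change spread over the path? According to the calculation, along the path the bonds change in one stage.

Where does each of the two bonds reach its midpoint? The calculation finds that C2-N1 is half changed at 52% of the stretch of the path in which the bonds change, and that C2-N7 is half changed at 60% of that stretch.

Where is the top of the path? The calculation finds that the transition state comes at 57% of that stretch, and judged by how far the bond changes have come, the transition state is central.

How high is that top? The calculation gives an 87.0 kcal/mol barrier in electronic energy above the minimum at the reactant end of the path at B3LYP-D3(BJ)/def2-SVP in the gas phase. On the same geometries a second method gives an 89.6 kcal/mol barrier in electronic energy above the minimum at the reactant end of the path at ωB97M-V/def2-TZVP//B3LYP-D3(BJ)/def2-SVP in the gas phase.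

What remains is the product end of the stretch, where the same two contacts of C2 are to be looked at again, along with the energy of the molecule there. The calculation finds that 97% into the stretch of the path in which the bonds change, the electronic energy at B3LYP-D3(BJ)/def2-SVP in the gas phase stands at 57.7 kcal/mol above the minimum at the reactant end of the path; C2-N7 is 1.69 Å long (bond order 0.88), C2-N1 is 2.37 Å long (0.06).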